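`C[C:8](=O)[CH2:5][C:2](=O)[O:3]O`

C8-O3 has to form, C5-C8 has to break and C2-O3 has to break, and the reaction as drawn is `C[C:8](=O)[CH2:5][C:2](=O)[O:3]O>>O=[C:2]=[CH2:5].C[C:8](=O)[O:3]O`. The steps of one class all share one pattern of changing bonds between the same elements; in this step a carbon-oxygen bond forms, a carbon-carbon bond breaks, a carbon-oxygen bond breaks and a carbon-carbon single bond becomes a double bond; the members are steps that start from one molecule, taken from two public data sets and computed anew. In the steps of one class the same bonds change and the same ones share an atom; the members have at most 10 non-hydrogen atoms.

The starting molecule is a peroxy acid with a ketone further along its chain, which is four carbons long. C8 is the ketone carbon: it carries a methyl group and a doubly bonded oxygen. C5 is the methylene carbon between the two carbonyl groups, with its two hydrogens. C2 is the carbonyl carbon of the peroxy acid, with a doubly bonded oxygen of its own, and O3 is the oxygen on C2 that leads on to a second oxygen bearing a hydrogen. C8-O3 forms, joining the ketone carbon to the peroxy oxygen. C5-C8 breaks, parting the acetyl unit from the methylene carbon, and C2-O3 breaks in the same step. At the saddle point C8, C5, C2 and O3 are the reacting atoms, in a ring of four atoms. C5-C2 rises to a double bond. One molecule gives two: ketene, where C2 now stands doubly bonded to both C5 and its oxygen, and peracetic acid, where C8 now bears O3.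

Both barriers are electronic energies in the gas phase, counted from the minimum at the reactant end of the path, on geometries from B3LYP-D3(BJ)/def2-SVP. This step's barrier reads 61.6 kcal/mol at M06-2X/def2-TZVP and 60.7 kcal/mol at ωB97M-V/def2-TZVP, a move by -0.9 kcal/mol. The class's own record, 343 steps computed alike: a median move of -2.2 kcal/mol, eight of ten from -3.1 kcal/mol to -0.5 kcal/mol: this step lies inside that span. To estimate the barrier at ωB97M-V/def2-TZVP of a next step computed alike, take its barrier at M06-2X/def2-TZVP, add the median of the class and keep 1.7 kcal/mol as allowance; eight of ten or more of the counted steps lay inside. Left as it stands, this step's 61.6 kcal/mol at M06-2X/def2-TZVP lies 0.9 kcal/mol from its barrier at ωB97M-V/def2-TZVP; the sum with the median, 59.4 kcal/mol, is 1.3 kcal/mol off, within the allowance; here the barrier at M06-2X/def2-TZVP taken as it is lies nearer than the sum. The 343 steps counted include this step.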